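`C=C/[CH:9]=[N+:8](/C)[CH2-:4].C[C:7]#[C:3]C(F)(F)F>>C=C[C@@H:9]1[N:8](C)[CH2:4][C:3](C(F)(F)F)=[C:7]1C`

`C=C/[CH:9]=[N+:8](/C)[CH2-:4].C[C:7]#[C:3]CO>>C=C[C@@H:9]1[N:8](C)[CH2:4][C:3](CO)=[C:7]1C`

The pair shown is made of two reactions of a single class: each time, from left to right as drawn, a 1,3-dipolar cycloaddition of an azomethine ylide to an alkyne.

Single change between the two: the group on C3, a trifluoromethyl group in the trifluoromethyl member, a hydroxymethyl group in the hydroxymethyl member. Left-hand side, both members: the same azomethine ylide plus an alkyne. In the ylide, N8 carries a positive formal charge and a methyl group, C4 is a methylene end with a negative formal charge, and C9 is double-bonded to N8 and carries a vinyl group. The alkyne has C7 triple-bonded to C3, with a methyl group on C7 and the varied group on C3. Right-hand side: one neutral molecule, a five-membered ring of C9, N8, C4, C3 and C7. New bonds, the same in both members: C9-C7 and C4-C3, so two bonds form. No bond breaks as drawn, but two drawn orders differ: C7-C3 is triple on the left, double on the right; C9-N8 is double on the left, single on the right. The formal charges on N8 and C4 are gone. The varied group sits directly on C3 on both sides, so on an atom whose bonds change. On the left C3 is an alkyne carbon; on the right it is a ring carbon, joined to C4 by the new bond and double-bonded to C7.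

Neither the kind of energy nor the medium changes: each number is an electronic reaction energy in the gas phase; a reaction energy is, for both members, the difference between the separate, relaxed molecules of the two sides, left-hand side subtracted from right-hand side; a difference of 1.0 kcal/mol or less is too close to call; above that, the lower reaction energy is the more negative or less positive one; the structures of reactants and products were optimised once, at B3LYP-D3(BJ)/def2-SVP, and both levels use them.

The trifluoromethyl member has a reaction energy of -81.2 kcal/mol at B3LYP-D3(BJ)/def2-SVP, the hydroxymethyl member one of -77.1 kcal/mol: the trifluoromethyl member is lower in reaction energy by 4.1 kcal/mol.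

At ωB97M-V/def2-TZVP, -86.6 kcal/mol is computed as the reaction energy of the trifluoromethyl member, -82.3 kcal/mol as that of the hydroxymethyl member: the trifluoromethyl member is lower in reaction energy by 4.3 kcal/mol.

On paper, the hydroxymethyl member's reaction forwards and the trifluoromethyl member's backwards add up to an exchange, whose energy is the hydroxymethyl member's reaction energy less the trifluoromethyl member's.

Between B3LYP-D3(BJ)/def2-SVP and ωB97M-V/def2-TZVP the shifts in reaction energy are -5.4 kcal/mol for the trifluoromethyl member, -5.2 kcal/mol for the hydroxymethyl member; the difference reads +4.1 kcal/mol at B3LYP-D3(BJ)/def2-SVP and +4.3 kcal/mol at ωB97M-V/def2-TZVP and so changes by 0.2 kcal/mol.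

The count for this class covers 876 pairs built from 582 reactions: a pair's difference changes by a median of 0.9 kcal/mol, against 3.6 kcal/mol for a reaction energy alone, both as sizes; in eight pairs out of ten the change is 2.0 kcal/mol or less; 763 pairs can be ranked at B3LYP-D3(BJ)/def2-SVP, and at ωB97M-V/def2-TZVP the ranking is unchanged in 737, reversed in 1 and lost, as too close, in 25; the pairs counted for the class include this pair.

If a pair is a new one of this class, take the difference as it stands at B3LYP-D3(BJ)/def2-SVP and use that value at ωB97M-V/def2-TZVP: eight pairs out of ten stay within 2.0 kcal/mol; in 737 of the 763 ranked pairs the lower member stays the same; for a single reaction energy the median shift is 3.6 kcal/mol: at least twice a difference's 0.9 kcal/mol; agreement between the two settings is counted; the accuracy of either level is a separate matter.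

This pair: a change of 0.2 kcal/mol in the difference, within the 2.0 kcal/mol that covers eight pairs in ten; the trifluoromethyl member stays the lower member, at B3LYP-D3(BJ)/def2-SVP and at ωB97M-V/def2-TZVP.

How often such an estimate holds was counted on some computed cases of the class; for further cases it may hold less often.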